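How high is the barrier to turning one half of this molecule past the other? Here is the drawing. `CO[C@@H]1CCC(=O)c2c1c([cH:3][c:1]([c:2]2[OH:7])-[c:10]1[c:5]([OH:6])c2C(=O)CC[C@H](OC)c2c(O)[cH:4]1)O` The bond that turns is C10-C1, and it joins two aromatic rings. No bond forms or breaks: this is a biaryl-type turn through the plane. Each of those rings carries two hydroxy groups and is fused to a six-membered ring holding a ketone and a methoxy group. The neural network potential OrbMol v2 provided the energies and structures. Next to the axis, C4 bears a hydrogen, C5 bears a hydroxy group, C3 bears a hydrogen and C2 bears a hydroxy group. In the flat form C5 lines up with C3, and C4 with C2. A second flat form, C5 beside C2, was left out.

The forecaster had only the drawing and the motion to go on. The forecaster saw this flat form as the kinder one, with the oxygens on opposite sides, O6 near H3 and O7 near H4, and no oxygen pressed against oxygen. Each hydroxy hydrogen was taken to stay pointed at the neighbouring ketone oxygen in a strong hydrogen bond, facing away from the biaryl bond and with no need to swing during the turn. The cost was placed in the oxygen-to-hydrogen contacts, judged tighter than the hydrogen contacts of plain biphenyl yet softened by a weak attraction between oxygen and aryl hydrogen. Conjugation across the bond was thought to win some energy back, and splaying of the angles at C10 and C1 to relieve still more. Giving each contact an equal share of the cost produced the forecaster's barrier. For the resting shape, the forecaster settled on a twist somewhat short of a right angle, the usual compromise for one small group beside the bond on each ring.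

Now for the calculation. The potential was trained to match ωB97M-V with def2-TZVPD. The twist of one ring against the other reads 0° in the transition state, against about 50° in the first minimum and about 50° in the second minimum. On the twist at the start the forecaster named 52°, which is about 2° too wide. At the saddle point the dihedral angle C5-C10-C1-C2 comes to 180°. On the edge where C5 faces C3, the closest contact at the transition state is O6···H3 at 1.92 Å. Where C4 passes C2, the nearest approach is H4···O7 at 1.92 Å. C10-C1 measures 1.50 Å at the saddle point, against 1.48 Å in the first minimum and 1.48 Å in the second minimum. The angle C10-C1-C2 runs from 121° in the first minimum to 124° at the saddle and to 121° in the second minimum. Energies are gas-phase electronic energy, counted from the starting minimum. The path from one minimum to the other crosses a saddle point 5.8 kcal/mol above the start. The path began from a single initial conformer. The end minus the start comes to 0.0 kcal/mol, and the two count as level. The forecast of 4.5 kcal/mol for the barrier proved 1.3 kcal/mol too low.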